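`C/[CH:4]=[CH:1]/[CH:7]=[CH:6]/Cl.FC(F)(F)c1cccc([CH:5]=[O:8])c1`

The diene `C/[CH:4]=[CH:1]/[CH:7]=[CH:6]/Cl` carries a methyl group on its terminus C4 and a chlorine atom on its terminus C6. Its partner is an aldehyde, whose carbonyl carbon C5 and oxygen O8 are the atoms that react. For the aryl aldehyde the reaction is drawn as `C/[CH:4]=[CH:1]/[CH:7]=[CH:6]/Cl.FC(F)(F)c1cccc([CH:5]=[O:8])c1>>C[C@@H:4]1[CH:1]=[CH:7][C@H:6](Cl)[C@H:5](c2cccc(C(F)(F)F)c2)[O:8]1`, and for the fluorinated aldehyde as `C/[CH:4]=[CH:1]/[CH:7]=[CH:6]/Cl.FC(F)[CH:5]=[O:8]>>C[C@@H:4]1[CH:1]=[CH:7][C@H:6](Cl)[C@H:5](C(F)F)[O:8]1`. In each case C6-C5 and C4-O8 form. The one change sits on C5, an atom that gains a bond. In one member a benzene ring is bound directly to C5 and bears a trifluoromethyl group at the meta position. In the other member C5 bears a difluoromethyl group, with two fluorine atoms on the carbon next to it.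

The forecaster reasoned that two fluorine atoms so close to C5 would pull electron density directly off the carbonyl carbon. It thought that conjugation with the ring would stabilise the aryl aldehyde in its ground state and soften the electrophilicity of C5. It judged that the distant trifluoromethyl group should activate that carbon only modestly through induction. The forecaster concluded that the difluoromethyl member would have the lower barrier, and it guessed a size for the gap between the two.

The level is ωB97M-V/def2-TZVP//B3LYP-D3(BJ)/def2-SVP in the gas phase, the energies are given in electronic energy and a barrier is counted from the separated molecules, unless something else is named. On the direction of the effect, the blind forecast that the difluoromethyl member would have the lower barrier holds: the barrier in electronic energy above the separated molecules at ωB97M-V/def2-TZVP//B3LYP-D3(BJ)/def2-SVP in the gas phase for the 3-(trifluoromethyl)phenyl member, 20.4 kcal/mol, is higher than that for the difluoromethyl member, 19.2 kcal/mol. The blind forecast of 3.0 kcal/mol for the gap by which the difluoromethyl member would lie below the other, both barriers taken in electronic energy above the separated molecules at ωB97M-V/def2-TZVP//B3LYP-D3(BJ)/def2-SVP in the gas phase, came out 1.8 kcal/mol too large, which counts as a hit. In the calculation, the barrier in electronic energy above the separated molecules at ωB97M-V/def2-TZVP//B3LYP-D3(BJ)/def2-SVP in the gas phase of the 3-(trifluoromethyl)phenyl member lies 1.2 kcal/mol above that of the difluoromethyl member.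

Both transition states are endo, with the reacting atoms in a ring of six atoms. The bond orders are of Wiberg's kind, in the IAO basis, at B3LYP-D3(BJ)/def2-SVP. The varied group stands on C5. The bond to turn to now is C6-C5. C6-C5 at the transition state of the 3-(trifluoromethyl)phenyl member, 2.08 Å, is longer than that bond at the transition state of the difluoromethyl member, 2.02 Å. The share of its change in bond order that C6-C5 has made at the transition state of the difluoromethyl member, 48%, and that at the transition state of the 3-(trifluoromethyl)phenyl member, 46%, are about the same. The other new bond, at the opposite side of the ring, is C4-O8. C4-O8 at the transition state of the difluoromethyl member, 2.09 Å, is longer than that bond at the transition state of the 3-(trifluoromethyl)phenyl member, 1.93 Å. The share of its change in bond order that C4-O8 has made at the transition state of the 3-(trifluoromethyl)phenyl member, 45%, is larger than that at the transition state of the difluoromethyl member, 32%. Within the aryl member, C6-C5 and C4-O8 are about equally far along at the transition state of the 3-(trifluoromethyl)phenyl member. On the position along the path, the transition state is central in both members.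

The step ends at the two products, and the reaction energy in electronic energy between the separate, relaxed molecules of the two sides at ωB97M-V/def2-TZVP//B3LYP-D3(BJ)/def2-SVP in the gas phase for the difluoromethyl member, -34.5 kcal/mol, is lower than that for the 3-(trifluoromethyl)phenyl member, -26.0 kcal/mol. The optimised structures supply a second pair of barriers, and the barrier in electronic energy above the separated molecules at B3LYP-D3(BJ)/def2-SVP in the gas phase for the difluoromethyl member, 12.7 kcal/mol, is lower than that for the 3-(trifluoromethyl)phenyl member, 15.1 kcal/mol.

How does the C4-O8 distance at the transition state go with the barrier?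

In this pair the lower barrier in electronic energy above the separated molecules at ωB97M-V/def2-TZVP//B3LYP-D3(BJ)/def2-SVP in the gas phase goes with the longer C4-O8 distance at the transition state.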